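Here is the step as drawn: `Cn1ncc(Cl)c1-c1csc(C(=O)N[C@@H]2C[N@H+:10]([C@:5](Oc3ccccc3)(OC(C)(C)C)[O-:11])CC[C@H]2c2ccc(Cl)cc2)c1.[nH:1]1[c:6](cccc1)=[O:9]>>C(C)(O[C@:5](Oc1ccccc1)([OH:11])[N:10]1CC[C@@H](c2ccc(Cl)cc2)[C@@H](C1)NC(=O)c1scc(-c2n(C)ncc2Cl)c1)(C)C.c1[n:1][c:6](ccc1)[OH:9]`. Read the left side with care. In the substrate the ring nitrogen N10 bears H10 and a formal positive charge, and it is bonded to C5. C5 bears a phenoxy group, a tert-butoxy group and O11, which has a formal negative charge. In the pyridone, N1 bears H1, and its neighbour C6 bears the oxygen O9. On the right, the former H1 sits on O11, the former H10 sits on O9, and both formal charges are gone.

The drawing shows a proton relay through 2-pyridone that turns a zwitterionic tetrahedral adduct into the neutral form.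

Two bonds form, O11-H1 and H10-O9, and two break, N10-H10 and N1-H1. Where does H1 sit between N1 and O11 at the saddle point, and where does H10 sit between N10 and O9? The drawing cannot say. What has to be known is a set of lengths, and a length means little without something to compare it with.

What are the two breaking bonds like on the left? The calculation returns N10-H10 of length 1.04 Å in the path's first minimum and N1-H1 measuring 1.05 Å in the path's first minimum. And the two forming bonds on the right? The computed structure shows O11-H1 measuring 0.99 Å at the path's end and H10-O9 measuring 1.00 Å at the end of the path.

Now the saddle point itself. Of the two forming bonds, which is the shorter there? H10-O9 in the transition state, 1.50 Å, is longer than O11-H1, 1.13 Å. Of the two breaking bonds, which is the shorter? N10-H10 in the transition structure, 1.10 Å, is shorter than N1-H1, 1.38 Å.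

Lengths are one measure; the second is bond order, and the bond orders are of Wiberg's kind, taken from GFN2-xTB. What is left of the bonding around H1? The transition state has an N1-H1 bond order of 0.33 in the transition structure beside an O11-H1 bond order of 0.53. And around H10? Here the structure has an N10-H10 bond order of 0.70 beside an H10-O9 bond order of 0.19. What of the two carbon-oxygen bonds at the oxygens that receive the hydrogens? The same structure has a C5-O11 bond order of 1.12 and an O9-C6 bond order of 1.37.

None of this gives an energy, and a sceptic asks for one next. For the energies, the scale is gas-phase free energy (1 atm, 298 K, low modes treated after Grimme), from the path's first minimum, unless noted; at the reactant end the molecules form one complex.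

Behind the energies and structures stands OrbMol v2, which is a neural network potential.

How high is the saddle point? The answer is a 3.4 kcal/mol barrier. And how do the two sides of the arrow compare? The step has a -0.4 kcal/mol reaction energy, from the first minimum to the last, where the products remain together as one complex. A single initial conformer lies behind the barrier. The potential imitates ωB97M-V with def2-TZVPD. To match DFT on like steps, the energy of the saddle point was lowered by three tenths of a kcal/mol.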